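On the left of `[BH3-:3][NH3+:5].C/[CH:2]=[N:8]/C>>[BH2:3][NH2:5].C[CH2:2][NH:8]C` boron B3 carries three hydrogens, among them H3, and nitrogen N5 carries three, among them H5, while the imine carbon C2 carries a methyl group and one hydrogen and the imine nitrogen N8 carries a methyl group. The step drawn here, read from left to right, is a transfer of two hydrogens from an amine borane to an imine. The amine borane `[BH3-:3][NH3+:5]` has B3 and N5 joined directly, and it is drawn with a formal negative charge on B3 and a formal positive charge on N5. Each of these two atoms bears hydrogens and nothing else beyond the other. The imine `C/[CH:2]=[N:8]/C` is neutral, and its one double bond runs between C2 and N8. It has two methyl groups as its only carbon substituents, one on C2 and one on N8, so each reacting atom of the imine stands next to a methyl carbon. The hydrogen H3 sits on boron and goes to carbon: B3-H3 breaks and H3-C2 forms. The hydrogen H5 sits on nitrogen and goes to the imine nitrogen: H5-N5 breaks and H5-N8 forms. In the same step C2-N8 drops to a single bond. The imine has become the amine `C[CH2:2][NH:8]C`, in which C2 now bears the former H3 and N8 now bears the former H5. The other product, `[BH2:3][NH2:5]`, has B3 and N5 still joined, each with two hydrogens, and it is drawn neutral. Barriers from the separated molecules, in electronic energy, in the gas phase, on geometries optimised at B3LYP-D3(BJ)/def2-SVP. From B3LYP/def2-SVP to B3LYP-D3(BJ)/def2-SVP this step's barrier goes from 11.3 kcal/mol to 5.2 kcal/mol: by -6.1 kcal/mol. Among the 44 steps of its class computed alike the median move is -7.4 kcal/mol; between -8.0 kcal/mol and -6.5 kcal/mol lie eight of ten: this step lies over the upper end of that span. Add the class's median to a barrier at B3LYP/def2-SVP: in eight of ten or more of these steps the sum lay within 0.9 kcal/mol of the barrier at B3LYP-D3(BJ)/def2-SVP; on a next step of the class allow for as much. On this step itself 11.3 kcal/mol with the median added gives 3.9 kcal/mol, 1.3 kcal/mol from the 5.2 kcal/mol at B3LYP-D3(BJ)/def2-SVP: outside that allowance. With the geometries unchanged, a better level, ωB97M-V/def2-TZVP, gives this step a barrier of 12.7 kcal/mol.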